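Which bonds have to be made and which broken in `O=[C:7]=[CH:8]C(F)(F)F.O=[C:2]=[CH:4]C(F)(F)F>>O=[C:7]1[C@@H:8](C(F)(F)F)[C:2](=O)[C@@H:4]1C(F)(F)F`? The step drawn here, read from left to right, is a [2+2] cycloaddition of two ketenes to a cyclobutane-1,3-dione. Look at the left side and you see the same molecule twice: a ketene whose outer carbon bears one hydrogen and one trifluoromethyl group. In one copy the central carbon is C7 and the outer carbon C8; in the other the central carbon is C2 and the outer carbon C4. What has to be made? Two new bonds form: C8-C2 joins the outer carbon of one molecule to the central carbon of the other, and C7-C4 joins the remaining pair. And what about breaking? No atom leaves its partner here: C8-C7 drops to a single bond, and C4-C2 drops to a single bond. Now read the product. The four-membered ring runs C7, C8, C2, C4. C7 and C2 each carry a doubly bound oxygen. C8 and C4 each carry a hydrogen and a trifluoromethyl group, and you find a defined configuration drawn at each of them. Each barrier stands above the separated molecules; barriers are told in electronic energy, at B3LYP-D3(BJ)/def2-SVP; no structure was relaxed in a solvent model: each such model acts on the gas-phase geometries as they are. The barrier of this step is 19.6 kcal/mol in the gas phase, 16.5 kcal/mol in a conductor-like polarizable continuum model of toluene, and the shift is -3.1 kcal/mol. Looking at all 51 counted steps of this class, the median of the shifts is -2.5 kcal/mol, and -3.5 kcal/mol to -1.7 kcal/mol is the span of eight in ten; this step belongs to those counted and lies within that span. Should a further step of the class come up, the class's rule gives that step's barrier in the conductor-like model of toluene as the one in the gas phase less 2.5 kcal/mol, in most cases within 1.0 kcal/mol (so far does the span reach from its median); what the margin covers is the shift's spread among the counted steps, not a model's error. On the present step 19.6 kcal/mol less 2.5 kcal/mol comes out at 17.1 kcal/mol; computed in the conductor-like model of toluene, the barrier is 16.5 kcal/mol, a distance of 0.6 kcal/mol, inside the margin; without the 2.5 kcal/mol of the rule the gap is 3.1 kcal/mol.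

How often such an estimate holds was counted on some computed cases of the class; for further cases it may hold less often.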